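`O=c1o[cH:5][cH:6][cH:9][c:4]1Cl.c1csc([C:1]#[CH:8])c1>>O=C1O[C@@H:5]2[CH:6]=[CH:9][C@@:4]1(Cl)[C:1](c1cccs1)=[CH:8]2`

`O=c1o[cH:5][cH:6][cH:9][c:4]1F.c1csc([C:1]#[CH:8])c1>>O=C1O[C@H:5]2[CH:6]=[CH:9][C@:4]1(F)[C:1](c1cccs1)=[CH:8]2`

Taken from left to right as drawn, the one reaction is a Diels-Alder reaction of a 2-pyrone with an alkyne and so is the other.

The chloro member carries a chlorine atom on C4 of the pyrone ring and the fluoro member carries a fluorine atom there; this is the single change between the two reactions. The left-hand side of each reaction holds two molecules. One is a six-membered pyrone ring with a ring oxygen and a carbonyl group. The other is a terminal alkyne with a thiophene ring on one alkyne carbon. In the pyrone, C4 stands next to the carbonyl carbon and C5 next to the ring oxygen, and C6 and C9 link these two atoms. In the alkyne, C1 bears the thiophene ring and C8 bears a hydrogen. The right-hand side of each reaction holds one molecule, a bicyclic lactone with C4 and C5 as its bridgeheads. Two bonds are new on that side: C4-C1 and C5-C8. C1-C8 is a triple bond on the left-hand side and a double bond on the right-hand side. C6-C5 and C4-C9 are double bonds in the pyrone as drawn and single bonds in the lactone, and C9-C6 is a single bond in the pyrone and a double bond in the lactone. No two bonded atoms of the left-hand side are separated on the right-hand side. The halogen atom stands on C4 on both sides, directly on an atom whose bonds change, and in the lactone that atom is one end of the new bond C4-C1.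

Only the medium changes; the reaction energies stay electronic and at B3LYP-D3(BJ)/def2-SVP; a reaction energy is, for both members, the difference between the separate, relaxed molecules of the two sides, left-hand side subtracted from right-hand side; two reaction energies within 1.0 kcal/mol of each other are too close to call; otherwise the more negative one is named as the lower; the four numbers rest on the structures optimised in the gas phase.

In the gas phase the reaction energy of the chloro member is -34.3 kcal/mol and that of the fluoro member -38.3 kcal/mol: a difference of 4.0 kcal/mol, and the fluoro member lies lower.

In a conductor-like polarizable continuum model of toluene the chloro member shows a reaction energy of -33.3 kcal/mol, the fluoro member one of -37.3 kcal/mol; the difference comes to 4.0 kcal/mol, and the lower value belongs to the fluoro member.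

On paper, the fluoro member's reaction forwards and the chloro member's backwards add up to an exchange, whose energy is the fluoro member's reaction energy less the chloro member's.

From the gas phase to the conductor-like model of toluene, +1.0 kcal/mol is the shift of the chloro member's reaction energy and +1.0 kcal/mol that of the fluoro member's; the difference is -4.0 kcal/mol both times: unchanged to the tenth.

For 533 pairs from 315 reactions of the class, signs aside, the median is 1.1 kcal/mol for a reaction energy's shift and 0.3 kcal/mol for a difference's change, and 0.5 kcal/mol bounds the change in eight pairs out of ten; 414 pairs can be ranked in the gas phase, and in the conductor-like model of toluene the ranking is unchanged in 395, reversed in none and lost, as too close, in 19; this pair is part of that count.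

For one more pair from the class, estimate the difference in the conductor-like model of toluene by the one in the gas phase; eight times out of ten the two lie within 0.5 kcal/mol; the lower member stays the lower in 395 of 414 pairs that can be ranked; for a single reaction energy the median shift is 1.1 kcal/mol, two times the difference's 0.3 kcal/mol or more; the 0.5 kcal/mol reflects how the differences scatter, not how accurate the continuum model is.

The rule holds exactly here: the difference is the same to the tenth at both settings; the ranking is the same both times: the fluoro member lies lower in the gas phase and in the conductor-like model of toluene.

How often such an estimate holds was counted on some computed cases of the class; for further cases it may hold less often.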